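How close can somebody come to this step's barrier and transition state from the drawing alone?

Begin with what the forecaster could see, and what not: the structures, the bonds that change, the level and the medium, and no number of the calculation. Here is the step as drawn: `C[C@@:8](c1cc(F)cc(F)c1)([CH2:9][CH:5]=[CH2:7])[CH:3]=[CH2:1]>>C/[C:8](c1cc(F)cc(F)c1)=[CH:3]\[CH2:1][CH2:7][CH:5]=[CH2:9]`. As drawn, from left to right, this step is a Cope rearrangement.

Read the left side atom by atom. C8 is a quaternary carbon: it carries a methyl group, a difluorophenyl ring, the vinyl pair C3 and C1, and the allyl arm that runs C9, C5, C7. C9-C8 breaks and C7-C1 forms. C5-C9 and C8-C3 rise to double bonds, while C7-C5 and C3-C1 drop to single bonds. The reacting atoms form a ring of six, in a boat: at the saddle point they lie roughly as in the boat form of cyclohexane.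

The forecaster reasoned that the aryl ring would spread the partial radical character developing on C8. That ring should ease the breaking of C9-C8. The forecaster expected C9-C8 to be stretched beyond C7-C1 at the saddle point. It reasoned that the aryl group would lower the barrier. The boat should add a penalty back for its eclipsing. The forecaster weighed these two effects against each other for its barrier. It reasoned that the conjugated aryl alkene of the product would make the step exothermic. That should keep the transition state from being late. The forecaster concluded that the transition state would be neither early nor late but central.

Now to the calculation, and to the breaking bond. The optimised structures have C9-C8 measuring 1.56 Å at the reactant end of the path and C9-C8 measuring 2.32 Å at the transition state. The forecast of 2.35 Å for C9-C8 turned out 0.03 Å too long, which counts as a hit.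

The forming bond comes next. The path shows C7-C1 measuring 1.55 Å at the product end of the path, and its saddle point has C7-C1 measuring 2.37 Å at the transition state. The forecast of 2.25 Å for C7-C1 turned out 0.12 Å too short, which counts as a hit. Side by side, C9-C8 at the transition state, 2.32 Å, is shorter than C7-C1, 2.37 Å. The saddle point carries a single imaginary frequency of 416i cm-1. In that mode, C7-C1 makes up 52% of the stretching of the two forming and breaking bonds in the imaginary mode and C9-C8 makes up 48% of the stretching of the two forming and breaking bonds in the imaginary mode.

How high is that saddle point? For the energies, unless the sentence names something else, read every energy as electronic energy at PBE0-D3(BJ)/def2-TZVP on geometries from B3LYP-D3(BJ)/def2-SVP in the gas phase and every barrier as measured from the reactant at its lowest located minimum. The step as a whole comes to a reaction energy of -5.8 kcal/mol between the reactant and the product, each at its lowest located minimum, in electronic energy at PBE0-D3(BJ)/def2-TZVP//B3LYP-D3(BJ)/def2-SVP in the gas phase. A continuum medium enters as well: at B3LYP-D3(BJ)/def2-SVP, in electronic energy, the SMD (solvation model based on density) continuum model of acetonitrile in place of the gas phase moves the barrier, counted from the reactant at its lowest located minimum, by 1.0 kcal/mol: the two values count as about the same. Level after level on the same structures (the saddle point and the minima on both sides, from B3LYP-D3(BJ)/def2-SVP), the barrier in electronic energy above the reactant at its lowest located minimum in the gas phase reads 35.0 kcal/mol at B3LYP-D3(BJ)/def2-SVP, 34.0 kcal/mol at B3LYP-D3(BJ)/def2-TZVP, 38.9 kcal/mol at PBE0-D3(BJ)/def2-SVP, 44.5 kcal/mol at ωB97X-D/6-311+G(d,p) and 37.8 kcal/mol at PBE0-D3(BJ)/def2-TZVP. The blind forecast of 37.0 kcal/mol for the barrier in electronic energy above the reactant at its lowest located minimum at PBE0-D3(BJ)/def2-TZVP//B3LYP-D3(BJ)/def2-SVP in the gas phase turned out 0.8 kcal/mol too low, which counts as a hit.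

The look of the saddle point remains. For this part, by bond order is meant the Wiberg bond order in the IAO basis, by charge the IAO charge, at B3LYP-D3(BJ)/def2-SVP. The two bonds that form and break show a C7-C1 bond order of 0.31 at the transition state and a C9-C8 bond order of 0.34. Around the ring stand a C5-C9 bond order of 1.47 and a C8-C3 bond order of 1.36, and beside them a C7-C5 bond order of 1.51 and a C3-C1 bond order of 1.55. The path has a single stage, and along the path C9-C8 changes before C7-C1. C7-C1 stands at 31% of its change in bond order at the transition state, and C9-C8 stands at 65% of its change in bond order. On average the two forming and breaking bonds stand at 48% of their change in bond order. The blind forecast that the transition state would be central holds: this is a central transition state.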